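`N#CC[C:1](CC#N)=[S+:8][O-:5].FC(F)(F)[C:4]#[CH:2]>>N#CC[C:1]1(CC#N)[S:8][O:5][CH:2]=[C:4]1C(F)(F)F`

`COC[C:1](COC)=[S+:8][O-:5].FC(F)(F)[C:4]#[CH:2]>>COC[C:1]1(COC)[S:8][O:5][CH:2]=[C:4]1C(F)(F)F`

Taken from left to right as drawn, the one reaction is a 1,3-dipolar cycloaddition of a sulfine (a thiocarbonyl oxide) to an alkyne and so is the other.

The cyanomethyl member and the methoxymethyl member share one left-hand molecule, the alkyne `FC(F)(F)[C:4]#[CH:2]`: C2 carries hydrogen, C4 carries the trifluoromethyl group, and C4-C2 is a triple bond. Beside it stands a sulfine, `N#CC[C:1](CC#N)=[S+:8][O-:5]` in the cyanomethyl member and `COC[C:1](COC)=[S+:8][O-:5]` in the methoxymethyl member; C1 is double-bonded to S8, and S8 is bonded to O5, with a positive formal charge on S8 and a negative one on O5. The right-hand side of each reaction is one molecule, `N#CC[C:1]1(CC#N)[S:8][O:5][CH:2]=[C:4]1C(F)(F)F` in the cyanomethyl member and `COC[C:1]1(COC)[S:8][O:5][CH:2]=[C:4]1C(F)(F)F` in the methoxymethyl member, with a five-membered ring of C1, S8, O5, C2 and C4 and no formal charges. Two bonds are new there: C1-C4 forms, and O5-C2 forms. No link between two atoms is gone, but C1-S8 drops to a single bond and C4-C2 drops to a double bond. The one group that is changed is the substituent on C1, which each molecule carries twice: cyanomethyl in the cyanomethyl member, methoxymethyl in the methoxymethyl member. It sits on an atom whose bonds change, on both sides of the reaction: on the left-hand side on C1 of the carbon-sulfur double bond, on the right-hand side on the ring atom C1, bonded to S8 and C4. Its methylene carbon is the atom attached to C1, and the cyano group or the methoxy group stands beyond that carbon.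

Neither the level nor the medium changes: each number is a reaction energy at B3LYP-D3(BJ)/def2-SVP in the gas phase; one definition serves both members: right-hand side less left-hand side, taken between the separate, relaxed molecules of the two sides; structures are not part of the comparison: reactants and products are those of B3LYP-D3(BJ)/def2-SVP, and so are the harmonic frequencies; lower means further towards the negative; at 1.0 kcal/mol or less apart, two reaction energies are too close to call; free energy is meant at 298.15 K, with each molecule as an ideal gas at 1 atm; where two molecules become one, the free motion of two is traded for vibration in one, and the entropy so lost puts the reaction energy in free energy above the electronic one. Taken in electronic energy, the reaction energy is -72.5 kcal/mol in the cyanomethyl member's case and -74.0 kcal/mol in the methoxymethyl member's; the methoxymethyl member's reaction energy is the lower of the two, by 1.5 kcal/mol. The reaction energies in free energy are -54.8 kcal/mol (the cyanomethyl member) and -56.0 kcal/mol (the methoxymethyl member): the methoxymethyl member is lower in reaction energy by 1.2 kcal/mol. The difference, the methoxymethyl member's reaction energy less the cyanomethyl member's, is what a formal exchange would cost or give: the methoxymethyl member's reaction forwards together with the cyanomethyl member's backwards. The step from electronic energy to free energy changes the reaction energy of the cyanomethyl member by +17.7 kcal/mol and that of the methoxymethyl member by +18.0 kcal/mol; the difference between the two changes by 0.3 kcal/mol, from -1.5 kcal/mol to -1.2 kcal/mol. From 461 reactions of this class 566 pairs were formed and counted: by size, reaction energies shift by 17.2 kcal/mol in the median and differences change by 0.6 kcal/mol; eight in ten differences change by no more than 1.0 kcal/mol; 435 pairs can be ranked in electronic energy, and in free energy the ranking is unchanged in 403, reversed in none and lost, as too close, in 32; this pair is part of that count. On a further pair from this class, take the difference in free energy to be its value in electronic energy: within 1.0 kcal/mol of that value eight times out of ten; of the 435 ranked pairs the ranking survives in 403; for a single reaction energy the median shift is 17.2 kcal/mol, two times the difference's 0.6 kcal/mol or more; the counts compare one setting with the other and give no verdict on the harmonic treatment. Held against that rule, this pair's difference changes by 0.3 kcal/mol, within the rule's 1.0 kcal/mol; the ranking is the same both times: the methoxymethyl member lies lower in electronic energy and in free energy.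

How often such an estimate holds was counted on some computed cases of the class; for further cases it may hold less often.

Oxidised sulfur needs a larger basis than def2-SVP. With the geometries unchanged, a better level, ωB97M-V/def2-TZVP, gives electronic reaction energies of -59.6 kcal/mol for the cyanomethyl member and -61.3 kcal/mol for the methoxymethyl member.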